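`C/[N+:8]([CH2-:7])=[CH:9]/C.C[C:1](C)=[CH:4]C(F)F`

One group separates the two alkenes. C4 carries a difluoromethyl group in `C[C:1](C)=[CH:4]C(F)F` and a nitro group in `C[C:1](C)=[CH:4][N+](=O)[O-]`; the rest of each alkene is the same, with two methyl groups on C1. Both meet the same partner, `C/[N+:8]([CH2-:7])=[CH:9]/C`, whose two carbon ends, C7 and C9, are each bonded to N8, the atom with the positive formal charge. For the difluoromethyl member the whole change is drawn as `C/[N+:8]([CH2-:7])=[CH:9]/C.C[C:1](C)=[CH:4]C(F)F>>C[N:8]1[CH2:7][C@H:4](C(F)F)[C:1](C)(C)[C@H:9]1C`. C9-C1 forms and C7-C4 forms, and the product holds a five-membered ring containing N8. The varied group sits directly on C4, an atom that gains a bond.

Two matters stand open. How high is the barrier with each group on C4? And what does the transition state look like in each member: how far has each new bond come, and how evenly do the two new bonds grow?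

The barrier comes next, and with it the terms for every energy in this text: the level is ωB97M-V/def2-TZVP//B3LYP-D3(BJ)/def2-SVP in the gas phase, the energies are given in electronic energy and a barrier is counted from the separated molecules, unless something else is named. For this pair of alkenes, going from the difluoromethyl member to the nitro member lowers the barrier in electronic energy above the separated molecules at ωB97M-V/def2-TZVP//B3LYP-D3(BJ)/def2-SVP in the gas phase by 5.3 kcal/mol, from 1.9 kcal/mol to -3.4 kcal/mol.

Now the transition states themselves. Each is endo with respect to the group on C4, its reacting atoms forming a ring of five atoms. To follow the bonds, a measure is needed: by bond order is meant the Wiberg bond order in the IAO basis, at B3LYP-D3(BJ)/def2-SVP.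

The group stands on C4. The bond to ask about next is C7-C4, the new bond at that very atom. How far has it come? In the calculation, the share of its change in bond order that C7-C4 has made at the transition state of the difluoromethyl member, 24%, is larger than that at the transition state of the nitro member, 13%.

The other new bond, C9-C1, starts at C1, the neighbour of C4. What share of its change has it made, and what is the mean over the two new bonds? The two members are about the same in the mean share of their change in bond order that the two forming bonds have made and the share of its change in bond order that C9-C1 has made, all at the transition state.

How do the two new bonds stand against each other inside one transition state? At the transition state of the difluoromethyl member, C9-C1 and C7-C4 are about equally far along. At the transition state of the nitro member, C9-C1 is further along than C7-C4. And how evenly do they change, put as one number for each member? The synchronicity at the transition state of the difluoromethyl member, 0.96, is larger than that at the transition state of the nitro member, 0.63.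

Where on the path does each transition state stand? The transition state is early in both members. And where does the step end? The reaction energy in electronic energy between the separate, relaxed molecules of the two sides at ωB97M-V/def2-TZVP//B3LYP-D3(BJ)/def2-SVP in the gas phase for the difluoromethyl member, -71.9 kcal/mol, and that for the nitro member, -72.5 kcal/mol, are about the same. The barriers can also be read at the level used for the geometries, where the barrier in electronic energy above the separated molecules at B3LYP-D3(BJ)/def2-SVP in the gas phase for the nitro member, -8.3 kcal/mol, is lower than that for the difluoromethyl member, -3.4 kcal/mol.

Does the share of change made by C7-C4 go along with the barrier here?

In this pair the lower barrier in electronic energy above the separated molecules at ωB97M-V/def2-TZVP//B3LYP-D3(BJ)/def2-SVP in the gas phase goes with the smaller share of its change in bond order that C7-C4 has made at the transition state.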